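Both paths start from the same two molecules, the dipole `[CH:4]#[N+:8][S-:9]` and the ketone `C[C:1](c1ncco1)=[O:3]`. In the dipole C4 is triply bonded to N8, N8 bears a positive formal charge and S9, its other neighbour, bears a negative one. The two ends of this chain are C4 and S9. In the ketone C1 carries a methyl group and the oxazole ring, and its double bond runs to O3. Each path forms two new bonds in the same step, and each product holds a five-membered ring. C4-N8 is a triple bond in the dipole and a double bond in each product, and O3-C1 drops to a single bond.

The paths part over which end of the dipole goes to which atom of that double bond. On the carbon to dipole sulfur path, C4-O3 forms and S9-C1 forms, and the product is `C[C@@:1]1(c2ncco2)[O:3][CH:4]=[N:8][S:9]1`, in which C1 is bonded to both S9 and O3. The carbon to dipole carbon path: this way round is one of two ways in which these two partners could add; calculation alone does not settle which way such partners take in an experiment. On that path C4-C1 forms and S9-O3 forms, and the product is `C[C@@:1]1(c2ncco2)[CH:4]=[N:8][S:9][O:3]1`, in which C1 is bonded to C4 and O3, and O3 is bonded to S9. Three questions stand open. How far have the new bonds come at each transition state? How high is each barrier? And what sets the two transition states apart?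

Bond orders are Wiberg bond orders in the IAO basis and charges are IAO charges, at B3LYP-D3(BJ)/def2-SVP. The optimised structure of one saddle point has lengths of 1.89 Å for C4-O3 and 2.76 Å for S9-C1 at the transition state of the carbon to dipole sulfur path. Which of these two new bonds has come further? C4-O3 and S9-C1 are about equally far along at the transition state of the carbon to dipole sulfur path. The other saddle point has lengths of 1.95 Å for C4-C1 and 2.42 Å for S9-O3 at the transition state of the carbon to dipole carbon path. Four different bonds stand in these two structures, and each length belongs to a pair of atoms that is bonded on one path alone.

How high are the barriers? Read every energy as electronic energy at ωB97M-V/def2-TZVP on geometries from B3LYP-D3(BJ)/def2-SVP in the gas phase unless the sentence names something else, and every barrier as measured from the separated molecules. The calculation finds that going from the carbon to dipole carbon path to the carbon to dipole sulfur path lowers the barrier in electronic energy above the separated molecules at ωB97M-V/def2-TZVP//B3LYP-D3(BJ)/def2-SVP in the gas phase by 11.1 kcal/mol, from 18.2 kcal/mol to 7.1 kcal/mol. The carbon to dipole sulfur path is favoured over the carbon to dipole carbon path, of the paths computed.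

Where does each saddle point stand along its own path? The transition state of the carbon to dipole sulfur path is early, while the transition state of the carbon to dipole carbon path is central. The two drawn products can be set beside each other as well: the reaction energy in electronic energy between the separate, relaxed molecules of the two sides at ωB97M-V/def2-TZVP//B3LYP-D3(BJ)/def2-SVP in the gas phase on the carbon to dipole sulfur path, -38.7 kcal/mol, is lower than that on the carbon to dipole carbon path, -24.1 kcal/mol. The method used for the geometries gives its own pair of barriers: the barrier in electronic energy above the separated molecules at B3LYP-D3(BJ)/def2-SVP in the gas phase on the carbon to dipole sulfur path, 3.0 kcal/mol, is lower than that on the carbon to dipole carbon path, 15.0 kcal/mol.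

What do the charges at the two saddle points look like? On the atoms of the carbonyl group, the calculation places a charge of 0.31 e on C1 at the transition state of the carbon to dipole sulfur path and a charge of -0.40 e on O3. The corresponding pair is a charge of 0.26 e on C1 at the transition state of the carbon to dipole carbon path and a charge of -0.46 e on O3. On the carbon end of the dipole, the charge on C4 at the transition state of the carbon to dipole carbon path, -0.04 e, is more negative than that at the transition state of the carbon to dipole sulfur path, 0.09 e. On its sulfur end, the charge on S9 at the transition state of the carbon to dipole sulfur path, -0.03 e, is more negative than that at the transition state of the carbon to dipole carbon path, 0.27 e. Does the barrier go along with the charge on S9?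

In this pair the lower barrier in electronic energy above the separated molecules at ωB97M-V/def2-TZVP//B3LYP-D3(BJ)/def2-SVP in the gas phase goes with the more negative charge on S9 at the transition state.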